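Student: How high is the barrier for this step, and how far have the new bonds come at its transition state?

Tutor: Let us begin with what the forecaster could see. It could see the drawn structures, the bonds that change, the level and the medium, but it could see no number from the calculation. You can stand in the same place, so here is the step as drawn: `CC(=O)O/[CH:6]=[CH:2]/[CH:3]=[CH2:8].Clc1ccccc1[CH:4]=[O:5]>>CC(=O)O[C@H:6]1[CH:2]=[CH:3][CH2:8][C@H:4](c2ccccc2Cl)[O:5]1`. As drawn, from left to right, this step is a hetero-Diels-Alder reaction of a diene with a heterodienophile. Here partner A is `[CH2:8]=[CH:3]/[CH:2]=[CH:6]/OC(C)=O`, which bears C2, C3, C6 and C8, and partner B is `[O:5]=[CH:4]c1ccccc1Cl`, which bears C4 and O5.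

Read the drawing slowly, atom by atom. The acetoxy group sits on C6, at one end of the chain C6, C2, C3, C8. The chlorophenyl ring sits on C4, with its chlorine ortho to the ring carbon that bears C4. Two bonds form, C8-C4 and C6-O5, and they close a six-membered ring that holds O5 and five carbons. C3-C2 rises to a double bond. C8-C3 drops to a single bond, C2-C6 drops to a single bond, and C4-O5 drops to a single bond.

Now follow the forecaster's thinking. The forecaster reasoned that the acetoxy group would push electron density out to C8. It reasoned that C8 should attack C4, and that the chlorine should make C4 somewhat more electrophilic. The forecaster expected a fairly short forming C8-C4 bond and a clearly longer forming C6-O5 bond. The forecaster thought the aryl aldehyde would be a sluggish partner even for this diene, and it concluded that this should show in the barrier. The forecaster concluded that the transition state would be central overall.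

Now let us go to the calculation and take one item at a time, starting with geometry and leaving the energy for the end.

As for the path, the path has a single stage. The reacting atoms form a ring of six atoms at its transition state, which is exo. The optimised structure has a C8-C4 distance of 2.09 Å at the transition state. The forecast of 2.05 Å for C8-C4 proved 0.04 Å too short, which counts as a hit. At the oxygen end it has a C6-O5 distance of 1.97 Å. The forecast of 2.50 Å for C6-O5 proved 0.53 Å too long. For scale, the ring of the product has a C8-C4 distance of 1.55 Å at the product end of the path and a C6-O5 distance of 1.41 Å.

Distances are one measure, and bond orders are another. Here the charges are IAO charges and the bond orders are of Wiberg's kind, in the IAO basis, at B3LYP-D3(BJ)/def2-SVP. The two new links carry a bond order of 0.46 for C8-C4 at the transition state and a bond order of 0.37 for C6-O5. In the old chain the same structure holds a bond order of 1.46 for C3-C2, a bond order of 1.40 for C8-C3 and a bond order of 1.35 for C2-C6. The old carbonyl link shows a bond order of 1.39 for C4-O5.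

How far is that on the way to the product? C8-C4 has covered 47% of the way to its product bond order, and C6-O5 has covered 39% of the way to its product bond order. On average the two forming bonds stand at 43% of their change in bond order. The blind forecast that the transition state would be central holds: this is a central transition state.

Next, which way does charge run between the two molecules? Partner A has given up 0.25 e of charge at the transition state, and partner B has taken up 0.25 e of charge at the transition state. Beside those figures stand the frontier orbitals, where the gap from the HOMO of partner B to the LUMO of partner A at B3LYP-D3(BJ)/def2-SVP, 6.1 eV, is larger than the gap from the HOMO of partner A to the LUMO of partner B at B3LYP-D3(BJ)/def2-SVP, 4.1 eV.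

That leaves the energy, the part you asked about first. For everything that comes now, energies are given in electronic energy at PBE0-D3(BJ)/def2-TZVP//B3LYP-D3(BJ)/def2-SVP in the gas phase and a barrier is counted from the separated molecules, unless something else is named. Over the whole step the calculation arrives at a reaction energy of -32.4 kcal/mol in electronic energy between the separate, relaxed molecules of the two sides at PBE0-D3(BJ)/def2-TZVP//B3LYP-D3(BJ)/def2-SVP in the gas phase. The climb itself can be split into what it costs to bend each partner into its transition-state shape and what the two bent partners give back to each other. The 27.3 kcal/mol of electronic energy to distort partner A, the 12.7 kcal/mol of electronic energy to distort partner B and the electronic interaction energy of -26.2 kcal/mol between them add up to the barrier of 13.8 kcal/mol in electronic energy above the separated molecules at B3LYP-D3(BJ)/def2-SVP in the gas phase.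

Back to your question about the height: the calculation arrives at a barrier of 15.1 kcal/mol in electronic energy above the separated molecules at PBE0-D3(BJ)/def2-TZVP//B3LYP-D3(BJ)/def2-SVP in the gas phase. The blind forecast of 22.0 kcal/mol for the barrier in electronic energy above the separated molecules at PBE0-D3(BJ)/def2-TZVP//B3LYP-D3(BJ)/def2-SVP in the gas phase proved 6.9 kcal/mol too high.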